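The task is to trace the reaction `Clc1ccc([N:9]=[N+:4]=[N-:8])cc1.CC(=O)OC[C:1]#[C:6]C>>CC(=O)OC[c:1]1[n:8][n:4][n:9](-c2ccc(Cl)cc2)[c:6]1C` along its path, from the reactant end to the product end, and to say where the transition state lies and how high it stands.

Two bonds have to be made, N9-C6 and N8-C1. None has to be broken outright: every atom keeps the neighbours it has in the two starting molecules. N9-N4, N4-N8 and C6-C1 stay in place and are drawn differently on the two sides. N9-N4 and N4-N8 form the azide chain, which has formal charges on N4 and N8 in the reactant and none in the product ring. C6-C1 is a triple bond in the alkyne and a ring bond in the product.

N9 is the nitrogen that carries the chlorophenyl ring, N8 is the terminal nitrogen of the chain, and N4 stands between them. C1 carries the methylene group with the acetate ester, and C6 carries the methyl group. In the product, N9 with its chlorophenyl ring is therefore bonded to C6 with its methyl group, and N8 is bonded to C1 with its ester-bearing methylene group. The product holds a five-membered ring of three nitrogens and two carbons.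

The step drawn here, read from left to right, is a 1,3-dipolar cycloaddition of an azide to an alkyne.

Two conventions hold from here on. The setting, unless another is named: electronic energy, B3LYP-D3(BJ)/def2-SVP, the gas phase, with a barrier measured from the complex of the two partners. By bond order is meant the Wiberg bond order in the IAO basis.

The atoms to watch along the path are N9, C6, N8 and C1, the ends of the two new bonds. 25% into the stretch of the path in which the bonds change, the electronic energy at B3LYP-D3(BJ)/def2-SVP in the gas phase stands at 24.6 kcal/mol above the complex of the two partners; N9-C6 is 2.31 Å long (bond order 0.20), N8-C1 is 2.16 Å long (0.27).

Where does the transition state lie? 28% of the stretch of the path in which the bonds change lies before the transition state.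

How high is the barrier? The calculation gives a 24.8 kcal/mol barrier in electronic energy above the complex of the two partners at B3LYP-D3(BJ)/def2-SVP in the gas phase. Beside it stands a 27.5 kcal/mol barrier in electronic energy above the complex of the two partners at ωB97M-V/def2-TZVP//B3LYP-D3(BJ)/def2-SVP in the gas phase.

How far have N9-C6 and N8-C1 come at the transition state, by bond order? The two forming bonds have made 22% of their change in bond order at the transition state, on average: by that measure (under 40% early, over 60% late) it is early; where it lies on the way, in per cent of the stretch, is another measure.

The path has a single stage.

N9-C6 and N8-C1 are again the bonds to read. 96% into the stretch of the path in which the bonds change, the electronic energy at B3LYP-D3(BJ)/def2-SVP in the gas phase stands at 36.0 kcal/mol below the complex of the two partners; N9-C6 is 1.47 Å long (bond order 1.13), N8-C1 is 1.39 Å long (1.25).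

At 96% of that stretch the path is not yet at its end: the energy there lies 22.7 kcal/mol above the minimum at the product end of the path. For the whole step the calculation finds a -58.7 kcal/mol reaction energy in electronic energy between the minima at the two ends of the path at B3LYP-D3(BJ)/def2-SVP in the gas phase.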